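Student: How high is the barrier when these two molecules join into a ring, and what does the transition state look like?

Let me answer by way of a forecast that was made blind. The forecaster could see the drawn structures, the list of bonds that change, and what was being asked. It could see no energy, no distance and no bond order from the calculation. To name the players: partner A is `[CH2-:5][N+:6]#[C:2]CC`, which bears C2, C5 and N6, and partner B is `[CH2:7]=[CH:4]COC`, which bears C4 and C7. The whole change, with labels on the reacting atoms, is `CC[C:2]#[N+:6][CH2-:5].COC[CH:4]=[CH2:7]>>CC[C:2]1=[N:6][CH2:5][C@@H:4](COC)[CH2:7]1`. In partner A the three atoms C2, N6 and C5 stand in a row, with a formal positive charge on N6 and a formal negative charge on C5, and an ethyl group on C2. In partner B the double bond joins C4, which bears the methoxymethyl group, to the unsubstituted end C7. C2-C7 forms and C5-C4 forms, and the product `CCC1=NC[C@@H](COC)C1` has a five-membered ring.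

Now the reasoning. The forecaster judged partner A to be a reactive, electron-rich species. It thought that the methoxymethyl group would give the double bond only a weak push, so the frontier gap should be middling. From that it expected a barrier on the small side for an addition to a plain terminal double bond. The forecaster argued that C2 would have carbene-like, electrophilic character (probably mistaking its polarity, since in a simple nitrile ylide that carbon is usually the nucleophilic end), and that C7 would be the more accessible end with the larger orbital lobe. It therefore expected C2-C7 to be the shorter contact at the saddle point. The forecaster thought that C5-C4 would stay longer, since C4 carries the substituent. Because it expected the reaction to release much energy over a small barrier, it reasoned that both contacts would remain long compared with a single bond and that the transition state would be early.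

Let us turn to the computed geometry. The optimised saddle point has a single imaginary frequency of 289i cm-1. One of the two contacts appears there as C2-C7 measuring 2.40 Å at the transition state, against C2-C7 measuring 1.52 Å at the product end of the path. For this distance, the blind forecast of 2.25 Å for C2-C7 at the transition state was 0.15 Å too short, which counts as a hit. The other contact is found as C5-C4 measuring 2.55 Å, against C5-C4 measuring 1.55 Å at the product end of the path. The blind forecast of 2.60 Å for C5-C4 at the transition state was 0.05 Å too long, which counts as a hit. Set side by side, C2-C7 at the transition state, 2.40 Å, is shorter than C5-C4, 2.55 Å.

The next question is how far the bonding itself has come, and for that a convention is needed: bond orders are Wiberg bond orders in the IAO basis and charges are IAO charges, at B3LYP-D3(BJ)/def2-SVP. By that count, the bond order of C2-C7 at the transition state, 0.25, and that of C5-C4, 0.22, are about the same. The double bond of partner B keeps a bond order of 1.69 for C7-C4 at the transition state, and in partner A the calculation finds a bond order of 1.46 for C5-N6. Over both new bonds, the two forming bonds have made 24% of their change in bond order on average. Regarding the position of the saddle point on the path, the blind forecast that the transition state would be early holds: this is an early transition state. As to the course of the change, along the path C2-C7 and C5-C4 change together, and along the path the bonds change in one stage. Some charge also moves between the two molecules: partner A has given up 0.12 e of charge at the transition state.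

Now your question about the height. A word on the convention: energies are given in electronic energy at ωB97M-V/def2-TZVP//B3LYP-D3(BJ)/def2-SVP in the gas phase, unless something else is named, and a barrier is counted from the complex of the two partners. The ring closure comes with a reaction energy of -74.7 kcal/mol in electronic energy between the minima at the two ends of the path at ωB97M-V/def2-TZVP//B3LYP-D3(BJ)/def2-SVP in the gas phase. The height depends on the functional, and two other values show the spread. One functional yields a 6.9 kcal/mol barrier in electronic energy above the complex of the two partners at PBE0-D3(BJ)/def2-TZVP//B3LYP-D3(BJ)/def2-SVP in the gas phase. Another yields a 10.8 kcal/mol barrier in electronic energy above the complex of the two partners at ωB97X-D/6-311+G(d,p)//B3LYP-D3(BJ)/def2-SVP in the gas phase. The value to carry away is a 10.1 kcal/mol barrier in electronic energy above the complex of the two partners at ωB97M-V/def2-TZVP//B3LYP-D3(BJ)/def2-SVP in the gas phase. On that height, the blind forecast of 9.5 kcal/mol for the barrier in electronic energy above the complex of the two partners at ωB97M-V/def2-TZVP//B3LYP-D3(BJ)/def2-SVP in the gas phase was 0.6 kcal/mol too low, which counts as a hit.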